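The forecaster thought first of the five-membered ring and of the two carbonyl groups that sit side by side in it. As drawn, the step is `CCO[C:3]1=[C:6](C(=O)OC)[C:4](=[O:5])[C:2](=[O:10])[N:7]1C>>CCO/[C:3]([C:6](C(=O)OC)=[C:4]=[O:5])=[N:7]\C.[C-:2]#[O+:10]`. As drawn, from left to right, this step is a loss of carbon monoxide from a pyrrole-2,3-dione to an imidoylketene.

Start with what the drawing shows. N7 carries a methyl group, C3 carries the ethoxy group, C6 carries the methyl ester, and C2 and C4 are the two carbonyl carbons. Two bonds break, N7-C2 and C2-C4, and C2 leaves with O10 as carbon monoxide. The left side is one molecule and the right side is two: carbon monoxide and an open chain. In that chain N7-C3 rises to a double bond, C4-C6 rises to a double bond, and C6-C3 drops to a single bond, while in the carbon monoxide C2-O10 rises to a triple bond. The ketene ends up at C4, with O5 on it.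

The forecaster reasoned that the two breaking bonds would be unequal. The forecaster thought C2-C4 would be a weak link between two carbonyl carbons. N7-C2 was thought to have partial double-bond character from the nitrogen lone pair. The forecaster concluded that the saddle point would show C2-C4 stretched a long way and N7-C2 only starting to lengthen. The forecaster judged that pushing carbon monoxide out of such a ring would take strong heating. The forecaster argued that losing the amide stabilisation would add to the cost. The forecaster thought the ester and ethoxy groups would ease that cost somewhat through conjugation. The forecaster inferred that one bond nearly broken and the other largely intact would give a transition state in the centre of the path.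

Now to the calculation, and to the ring itself. The starting ring has an N7-C2 distance of 1.40 Å at the reactant end of the path and a C2-C4 distance of 1.56 Å. Next comes an N7-C2 distance of 2.12 Å at the transition state. The forecast of 1.75 Å for N7-C2 is 0.37 Å shorter than the calculated value. The other breaking bond shows a C2-C4 distance of 2.27 Å. The forecast of 2.15 Å for C2-C4 is 0.12 Å shorter than the calculated value and counts as a hit.

Distances are one measure of a bond, and bonding is another. Charges are IAO charges and bond orders are Wiberg bond orders in the IAO basis, at B3LYP-D3(BJ)/def2-SVP. What does the rest of the skeleton look like at the saddle point? The ring atoms carry an N7-C3 bond order of 1.65 at the transition state, a C4-C6 bond order of 1.43 and a C6-C3 bond order of 1.03. The two carbonyl ends show a C2-O10 bond order of 2.34 and a C4-O5 bond order of 2.04.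

How much bonding is left in the two links that have to go? The structure keeps an N7-C2 bond order of 0.29 and a C2-C4 bond order of 0.24. N7-C2 has covered 74% of the way to its product bond order, and C2-C4 has covered 72% of the way to its product bond order. The two breaking bonds have made 73% of their change in bond order on average. The path runs in one stage. As for the place of the saddle point on that path, the blind forecast that the transition state would be central does not hold: the saddle point is late.

Where does the charge sit on the atoms that change partners? For the departing carbon the calculation pairs C2 with a charge of 0.38 e at the reactant end of the path with C2 with a charge of 0.18 e at the transition state. For its carbonyl neighbour the pairing is C4 with a charge of 0.31 e at the reactant end of the path with C4 with a charge of 0.46 e at the transition state. For the ring nitrogen it is N7 with a charge of -0.16 e at the reactant end of the path with N7 with a charge of -0.27 e at the transition state.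

That leaves the energy of the step. Energies are given in electronic energy at ωB97M-V/def2-TZVP//B3LYP-D3(BJ)/def2-SVP in the gas phase, unless something else is named, and a barrier is counted from the reactant at its lowest located minimum. The calculation sets the two sides of the drawing at a reaction energy of 30.8 kcal/mol in electronic energy between the separate, relaxed molecules of the two sides at ωB97M-V/def2-TZVP//B3LYP-D3(BJ)/def2-SVP in the gas phase. Going from the gas phase to the SMD (solvation model based on density) continuum model of toluene at B3LYP-D3(BJ)/def2-SVP, in electronic energy, raises the barrier, counted from the reactant at its lowest located minimum, by 4.7 kcal/mol. Going from the gas phase to the SMD (solvation model based on density) continuum model of acetonitrile at B3LYP-D3(BJ)/def2-SVP, in electronic energy, raises the barrier, counted from the reactant at its lowest located minimum, by 7.3 kcal/mol.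

How high is the climb itself, across the methods tried? Keeping the structures of the saddle point and of the minima on both sides as B3LYP-D3(BJ)/def2-SVP gave them, the barrier in electronic energy above the reactant at its lowest located minimum in the gas phase is 46.7 kcal/mol at B3LYP-D3(BJ)/def2-SVP, 44.6 kcal/mol at B3LYP/6-31G(d), 41.8 kcal/mol at B3LYP-D3(BJ)/def2-TZVP, 47.7 kcal/mol at ωB97X-D/def2-TZVP and 43.6 kcal/mol at ωB97M-V/def2-TZVP. The blind forecast of 37.0 kcal/mol for the barrier in electronic energy above the reactant at its lowest located minimum at ωB97M-V/def2-TZVP//B3LYP-D3(BJ)/def2-SVP in the gas phase lies 6.6 kcal/mol under the calculated value.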